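What sits at the reacting atoms? The step as drawn is `C[CH2:4][OH:5].FC(F)C[CH:3]=[O:1]>>C[CH:4]=[O:5].FC(F)C[CH2:3][OH:1]`.

The step drawn here, read from left to right, is an uncatalysed transfer of two hydrogens from an alcohol to a carbonyl group.

What is the alcohol? It is ethanol, `C[CH2:4][OH:5]`. Its carbon C4 carries a methyl group, two hydrogens, one of them H4, and the oxygen O5, which bears H5.

What is the carbonyl partner? It is an aldehyde, `[O:1]=[CH:3]CC(F)F`. Its carbon C3 carries one hydrogen, the doubly bonded oxygen O1 and a methylene group, and that methylene group is joined to a carbon bearing two fluorines.

Which bonds change? H4 passes from C4 to C3: H4-C4 breaks and H4-C3 forms. H5 passes from O5 to O1: O5-H5 breaks and H5-O1 forms. C4-O5 rises to a double bond, and C3-O1 drops to a single bond.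

What comes out? The products are acetaldehyde, `CC=O`, and the alcohol `OCCC(F)F`.

Every structure stays as optimised in the gas phase; a solvent model changes the energy alone; as its zero a barrier has the separated molecules; all barriers rest on electronic energies from B3LYP-D3(BJ)/def2-SVP.

The barrier of this step is 19.6 kcal/mol in a conductor-like polarizable continuum model of acetonitrile, 18.8 kcal/mol in the SMD (solvation model based on density) continuum model of acetonitrile, a shift of -0.8 kcal/mol with the change of model.

Across the 249 steps counted in this class, the shifts centre on a median of -0.8 kcal/mol, with eight of ten inside -1.0 kcal/mol to -0.5 kcal/mol; this step belongs to those counted and lies within that span.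

Turning to a further step of this class, to get the barrier in the SMD model of acetonitrile, take 0.8 kcal/mol off the one in the conductor-like model of acetonitrile; the margin that goes with the estimate is 0.3 kcal/mol (so far does the span reach from its median); the margin tells how well the one model's barrier can stand in for the other's, nothing on either model's accuracy.

Put to this step, the rule gives 19.6 kcal/mol less 0.8 kcal/mol, or 18.8 kcal/mol: to the tenth the barrier computed in the SMD model of acetonitrile; the barrier in the conductor-like model of acetonitrile, left as it is, lies 0.8 kcal/mol from the value computed in the SMD model of acetonitrile. On the same geometries the more reliable ωB97M-V/def2-TZVP puts this step's gas-phase barrier 9.5 kcal/mol higher than B3LYP-D3(BJ)/def2-SVP does.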